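`CC(C)[N-:4]/[N+:7](C)=[N:6]/C.Cl[C:1]#[CH:5]`

The isopropyl group sits on N4, the nitrogen with the formal negative charge. A methyl group sits on N7, the formally positive centre, and another on N6. In the alkyne, chlorine sits on C1 and hydrogen on C5. The reaction as drawn is `CC(C)[N-:4]/[N+:7](C)=[N:6]/C.Cl[C:1]#[CH:5]>>CC(C)[N:4]1[N:7](C)[N:6](C)[CH:5]=[C:1]1Cl`. The step drawn here, read from left to right, is a 1,3-dipolar cycloaddition of an azimine to an alkyne. Two bonds form, N6-C5 and N4-C1, and the drawn product holds a five-membered ring of N4, N7, N6, C5 and C1. N6-N7 drops to a single bond, and C5-C1 drops to a double bond.

From these structures the forecaster reasoned that nitrogen-nitrogen pi bonds are weak and that the anionic N4 is strongly nucleophilic. It expected the alkyl groups to raise the filled orbital of the dipole further. The forecaster assumed that the chlorine would lower the empty orbital of the alkyne somewhat. The bending of the alkyne and the distortion of the dipole were expected to cost only a small amount. The forecaster expected a low barrier from so reactive a dipole. For the overall change, the forecaster reasoned that one weak nitrogen-nitrogen pi bond and one alkyne pi bond are traded for two strong carbon-nitrogen sigma bonds. It expected a strongly favourable reaction energy, with lone-pair repulsions along the three-nitrogen chain standing against that gain.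

How high is the saddle point? Unless something else is named, an energy here is an electronic energy at ωB97M-V/def2-TZVP on geometries from B3LYP-D3(BJ)/def2-SVP in the gas phase, and a barrier is counted from the separated molecules. On this count the calculation gives a 16.4 kcal/mol barrier in electronic energy above the separated molecules at ωB97M-V/def2-TZVP//B3LYP-D3(BJ)/def2-SVP in the gas phase. The blind forecast of 11.0 kcal/mol for the barrier in electronic energy above the separated molecules at ωB97M-V/def2-TZVP//B3LYP-D3(BJ)/def2-SVP in the gas phase was 5.4 kcal/mol too low.

A second starting point is the complex that the two partners form at the reactant end of the path, and from it the climb comes out as a 21.0 kcal/mol barrier in electronic energy above the complex of the two partners at ωB97M-V/def2-TZVP//B3LYP-D3(BJ)/def2-SVP in the gas phase. Counted from the complex of the two partners the barrier in electronic energy at B3LYP-D3(BJ)/def2-SVP in the gas phase is 6.2 kcal/mol higher than counted from the separated molecules. Keep basis-set superposition in mind: with a double-zeta basis, partners that sit close use each other's basis functions, so the complex and the saddle point both come out a few kcal/mol too low relative to the separated molecules.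

The next thing to vary is the method, with the geometries kept. The barrier in electronic energy above the separated molecules in the gas phase, always with the saddle point and the minima on both sides as optimised at B3LYP-D3(BJ)/def2-SVP, comes to 12.0 kcal/mol at B3LYP-D3(BJ)/def2-SVP, 14.3 kcal/mol at M06-2X/6-311+G(d,p), 17.2 kcal/mol at M06-2X/def2-TZVP and 16.4 kcal/mol at ωB97M-V/def2-TZVP. In electronic energy in the gas phase, the change from B3LYP-D3(BJ)/def2-SVP to M06-2X/6-311+G(d,p)//B3LYP-D3(BJ)/def2-SVP raises the barrier, counted from the separated molecules, by 2.3 kcal/mol. In electronic energy in the gas phase, the change from B3LYP-D3(BJ)/def2-SVP to M06-2X/def2-TZVP//B3LYP-D3(BJ)/def2-SVP raises the barrier, counted from the separated molecules, by 5.2 kcal/mol.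

The path closes at the ring. The step has a reaction energy of -48.6 kcal/mol in electronic energy between the minima at the two ends of the path at ωB97M-V/def2-TZVP//B3LYP-D3(BJ)/def2-SVP in the gas phase. The same two ends show a reaction energy of -47.2 kcal/mol in electronic energy between the minima at the two ends of the path at B3LYP-D3(BJ)/def2-SVP in the gas phase. The overall change carries a reaction energy of -61.4 kcal/mol in electronic energy between the separate, relaxed molecules of the two sides at ωB97M-V/def2-TZVP//B3LYP-D3(BJ)/def2-SVP in the gas phase. The blind forecast of -52.0 kcal/mol for the reaction energy in electronic energy between the separate, relaxed molecules of the two sides at ωB97M-V/def2-TZVP//B3LYP-D3(BJ)/def2-SVP in the gas phase was 9.4 kcal/mol too high.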